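Shown the reaction `COC(=O)NCCCC[C@H](NC(OC(C)(C)C)=O)[CH:11]=[O:3].[C:1]1(CCCC[CH:8]=1)[N:9]1[C@H]([C:6](=O)[OH:10])CCC1>>C1C/[C:1]([C@@H:8]([C@H:11]([OH:3])[C@H](CCCCNC(OC)=O)NC(=O)OC(C)(C)C)CC1)=[N+:9]1/[C@H]([C:6]([O-:10])=O)CCC1`, the forecaster thought of the cost of separated charges in the gas phase.

In kind, the step is an addition of a proline enamine to an aldehyde.

What changes between the two sides? In the reactants, C8 is joined to C1 by a double bond, and C1 carries N9 of the proline ring. The acid group on that ring holds H10 on O10, and C11 is the aldehyde carbon, doubly bonded to O3. Across the step, C11-C8 forms, O3-H10 forms and H10-O10 breaks. C1-C8 turns into a single bond, C11-O3 turns into a single bond and N9-C1 turns into a double bond. The product bears a formal positive charge on N9 and a formal negative charge on O10.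

How far should the proton have moved at the transition state? The forecaster reasoned that a bare alkoxide and iminium pair would be very unfavourable in the gas phase. It argued that the transfer of H10 would neutralise the developing alkoxide. It concluded that H10 should be shared between the two oxygens with a bias toward O10, and that H10-O10 should be clearly lengthened.

How far should the new carbon-carbon bond have come? The forecaster reasoned that the carbamate nitrogen next to the aldehyde should make C11 somewhat more electrophilic. It expected a fairly early approach of the two carbons, with C11-C8 only moderately advanced.

How high should the barrier be? The forecaster reasoned that the step would give up a carbon-oxygen pi bond and create separated charges. It expected the assisted proton transfer to hold the barrier down.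

Now the calculation. The neural network potential OrbMol v2 provided energies and structures. The measure is gas-phase electronic energy, from the two partners' complex.

What does the step as a whole come to? The two sides differ by a -9.4 kcal/mol reaction energy between the two end minima.

How high is the barrier in the calculation? The reactants face a barrier that comes to 11.8 kcal/mol. The blind forecast of 13.0 kcal/mol for the barrier was 1.2 kcal/mol too high. Just one starting conformer and arrangement of the partners was followed.

What does the transition state look like around the new bond? Wiberg bond orders are those of GFN2-xTB. The transition state carries a bond order of 0.37 for C11-C8 at the saddle, beside a bond order of 1.39 for C1-C8 and a bond order of 1.48 for C11-O3. On the nitrogen and acid sides it carries a bond order of 1.33 for N9-C1 and a bond order of 1.24 for O10-C6. The product has C11-C8 of length 1.56 Å at the path's product end. The saddle point has a C11-C8 separation of 2.06 Å in the transition state. The forecast of 1.90 Å for C11-C8 turned out 0.16 Å too short.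

Where is the proton at the transition state? On the receiving side, the product has O3-H10 measuring 0.99 Å in the path's last minimum. The saddle point has O3-H10 measuring 1.46 Å in the transition state, with a bond order of 0.17 for O3-H10. On the giving side, the saddle point has a bond order of 0.66 for H10-O10. The reactants have an H10-O10 length of 0.98 Å at the path's start, and the saddle point has H10-O10 at 1.04 Å at the saddle point. The forecast of 1.20 Å for H10-O10 proved 0.16 Å too long. The potential mimics ωB97M-V in def2-TZVPD. A correction fitted to DFT on related steps lowered the energy of the saddle point by three tenths of a kcal/mol. Zero-point energy is left out of the electronic energies, and a hydrogen moves in this step.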